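Bonds to make and break in `O=[C:9]=[CH2:6].CCO[CH:5]=[CH2:3]>>CCO[C@@H:5]1[C:9](=O)[CH2:6][CH2:3]1`: C6-C3 and C9-C5 form, and no bond breaks outright. As drawn, from left to right, this step is a [2+2] cycloaddition of a ketene with an alkene to a cyclobutanone. The ketene `[CH2:6]=[C:9]=O` has C9 in the middle, doubly bonded to its oxygen and to C6, a methylene end. The alkene `[CH2:3]=[CH:5]OCC` has C5 and C3 joined by the double bond: C5 carries one hydrogen and an ethoxy group, and C3 is a methylene end. C6-C9 drops to a single bond, and C5-C3 drops to a single bond. The product `CCO[C@H:5]1[CH2:3][CH2:6][C:9]1=O` has a four-membered ring of C9, C6, C3 and C5, with the carbonyl at C9. The ethoxy-bearing C5 is drawn as a stereocentre, bonded directly to that carbonyl carbon. The geometries are those optimised in the gas phase, and a solvent model enters by single-point energies on them; all barriers rest on electronic energies from B3LYP-D3(BJ)/def2-SVP; barriers are heights above the separated molecules. This step has a barrier of 32.4 kcal/mol in the gas phase and one of 30.9 kcal/mol in a conductor-like polarizable continuum model of toluene; that makes a shift of -1.5 kcal/mol. Taking the 79 counted steps of the class together, a median shift of -1.7 kcal/mol is found, and a span of -3.1 kcal/mol to -0.9 kcal/mol for eight of ten; this step is one of the counted; it lies within that span. With a further step of the class in view, take 1.7 kcal/mol off the value in the gas phase, and the result estimates that step's barrier in the conductor-like model of toluene; the margin that goes with the estimate is 1.4 kcal/mol, the farthest that the span runs from its median; the margin is on the shift alone, not on how true the continuum model is; at 1.4 kcal/mol the margin is over half of the median's 1.7 kcal/mol: the rule says which way the barrier shifts rather than how far. Carried out on this step, the rule gives 32.4 kcal/mol less 1.7 kcal/mol, that is 30.7 kcal/mol; computed in the conductor-like model of toluene, the barrier is 30.9 kcal/mol, and that leaves 0.2 kcal/mol, inside the margin; with nothing taken off the gap would be 1.5 kcal/mol.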